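At the reactant end of the path stands the ylide `C=[N+]([CH-]/C=C\C)C1OCCO1`, drawn with a formal positive charge on nitrogen and a formal negative charge on the neighbouring carbon. The step, with its reacting atoms labelled, is `C1COC([N+:10](=[CH2:4])[CH-:7]/[CH:8]=[CH:9]\[CH3:1])O1>>C1COC([N:10]([CH3:4])/[CH:7]=[CH:8]\[CH:9]=[CH2:1])O1`. The step drawn here, read from left to right, is a [1,6] shift of hydrogen from a methyl group, cis to the dipole on the far carbon of the vinyl group, to the methylene end of a vinyl azomethine ylide, giving an N-methyl-1-aminodiene.

Take the labelled reactant atom by atom. N10 carries three carbons: C4, the methylene carbon, joined to it by a drawn double bond; C7, which bears the formal negative charge; and the ring carbon lying between the two oxygens of a five-membered ring. C7 is joined by a single bond to C8, C8 by a double bond to C9, and C9 by a single bond to C1, the methyl carbon. H1 is one of the three hydrogens on C1. The chain from C1 to C4 thus runs through C9, C8, C7 and N10.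

On the product side, C4 is a methyl carbon holding the former H1, C1 is the methylene end of a diene, and the formal charges are gone. The five-membered ring is drawn alike on both sides. As drawn, H1-C4 forms and H1-C1 breaks. Along the chain, C1-C9 rises to a double bond, C8-C7 rises to a double bond, C9-C8 drops to a single bond and N10-C4 drops to a single bond. What stays open is what the calculation finds on the path itself: its height and the place of its saddle point.

Energies are given in electronic energy at B3LYP-D3(BJ)/def2-SVP in the gas phase and a barrier is counted from the minimum at the reactant end of the path, unless something else is named. The charges are IAO charges and the bond orders are of Wiberg's kind, in the IAO basis.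

In the calculation, the atom to watch is H1, between C1 and C4: once 24% of the stretch of the path in which the bonds change lies behind, the electronic energy at B3LYP-D3(BJ)/def2-SVP in the gas phase has come to 1.8 kcal/mol above the minimum at the reactant end of the path; H1-C4 measures 1.73 Å (bond order 0.18), H1-C1 measures 1.17 Å (0.75).

Where does the transition state lie? The transition state comes at 37% of the stretch of the path in which the bonds change.

How far have the two bonds to H1 changed there? The two forming and breaking bonds have made 29% of their change in bond order at the transition state, on average: by that measure (under 40% early, over 60% late) it is early; where it lies on the way, in per cent of the stretch, is another measure.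

How high is the barrier to that transition state? The calculation gives a 2.4 kcal/mol barrier at B3LYP-D3(BJ)/def2-SVP in the gas phase, in electronic energy, above the minimum at the reactant end of the path. Beside it stands a 4.7 kcal/mol barrier at ωB97M-V/def2-TZVP//B3LYP-D3(BJ)/def2-SVP in the gas phase, in electronic energy, above the minimum at the reactant end of the path. The path runs in one stage.

Beyond the transition state, H1 again stands between C1 and C4: once 93% of the stretch of the path in which the bonds change lies behind, the electronic energy at B3LYP-D3(BJ)/def2-SVP in the gas phase has come to 19.3 kcal/mol below the minimum at the reactant end of the path; H1-C4 measures 1.10 Å (bond order 0.88), H1-C1 measures 1.88 Å (0.06).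

At 93% of that stretch the path is not yet at its end: the energy there lies 6.0 kcal/mol above the minimum at the product end of the path. The step comes with a reaction energy of -25.3 kcal/mol at B3LYP-D3(BJ)/def2-SVP in the gas phase, in electronic energy, between the minima at the two ends of the path.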